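Note to self, groups first, read off `CC(C)C[C:1]#[C:7][CH2:3][O:8][CH:2]=[CH2:9]>>CC(C)C[C:1]([CH2:9][CH:2]=[O:8])=[C:7]=[CH2:3]`: C1 carries an isobutyl group and is one end of the triple bond C7-C1. C7, the other alkyne carbon, is bonded on its far side to the methylene carbon C3. C3 is bonded to the ether oxygen O8. On its other side O8 is bonded to C2, the inner carbon of a vinyl group, which bears one hydrogen. C9, the outer carbon of that vinyl group, is a methylene end with two hydrogens. The reactant is an open-chain ether with two arms on O8: a propargyl arm running C3, then C7, then C1, and a vinyl arm running C2, then C9. The isobutyl group on C1 is the one substituent on this chain.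

The step drawn here, read from left to right, is a propargyl Claisen-type [3,3]-sigmatropic rearrangement to an allene.

The two arm ends meet: C9-C1 forms, a new carbon-carbon single bond, and O8-C3 breaks, so the two arms part at the oxygen. At the saddle point the reacting atoms form a ring of six atoms: C1, C7, C3, O8, C2 and C9. Four further bonds change order in the same step. C2-O8 rises to a double bond, C9-C2 drops to a single bond, C3-C7 rises to a double bond, and C7-C1 drops to a double bond.

New in `[CH2:3]=[C:7]=[C:1]([CH2:9][CH:2]=[O:8])CC(C)C` is an aldehyde group, with O8 on C2 and C2 keeping its hydrogen, and C9 is now a methylene link from that aldehyde carbon to C1. C1 keeps its isobutyl group, and C7 is the central carbon of an allene ending in the methylene C3.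

Barriers from the reactant at its lowest located minimum, in electronic energy, in the gas phase, on geometries optimised at B3LYP-D3(BJ)/def2-SVP. From B3LYP/def2-SVP to B3LYP-D3(BJ)/def2-SVP this step's barrier goes from 32.2 kcal/mol to 28.7 kcal/mol: by -3.5 kcal/mol. Of its class 112 steps are computed alike: for them that move has a median of -2.3 kcal/mol, and eight of ten lie between -3.9 kcal/mol and -1.1 kcal/mol: this step lies inside that span. For a next step of this class computed alike: add the class's median to the barrier at B3LYP/def2-SVP and allow for 1.6 kcal/mol: so near the sum came to the barrier at B3LYP-D3(BJ)/def2-SVP in eight of ten or more of these steps. Held against this step: the sum, 29.9 kcal/mol, lies 1.2 kcal/mol from the barrier at B3LYP-D3(BJ)/def2-SVP, 28.7 kcal/mol: inside the allowance.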